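`C/[N+:4]([O-:1])=[CH:9]/C1CC1.C1[CH:7]=[CH:5]1>>C[N:4]1[O:1][C@H:5]2C[C@H:7]2[C@H:9]1C1CC1`

`CC(=O)/[CH:9]=[N+:4](/C)[O-:1].C1[CH:7]=[CH:5]1>>CC(=O)[C@@H:9]1[N:4](C)[O:1][C@@H:5]2C[C@H:7]12`

The two reactions shown share their class: either one, taken from left to right as drawn, is a 1,3-dipolar cycloaddition of a nitrone to an alkene.

Start with what is the same in both: the alkene, its double bond C7-C5 inside a three-membered ring, and the nitrone unit, with O1 and a methyl group on N4 and a double bond C9-N4. On the left-hand side of the cyclopropyl member and of the acetyl member stand two separate molecules, nitrone and alkene. On the right-hand side of each stands one bicyclic molecule: a five-membered ring of N4, O1, C5, C7 and C9, fused to the three-membered ring at C7-C5. Two bonds are new there: C9-C7 forms and O1-C5 forms. C9-N4 drops to a single bond, and C7-C5 drops to a single bond. The formal charges on N4 and O1 are gone on the right. The one group that is changed sits on C9: a cyclopropyl group in the cyclopropyl member, an acetyl group in the acetyl member. It stands directly on an atom whose bonds change, on each side of the arrow: on the left on the doubly bonded carbon of the nitrone, on the right on the ring carbon that carries the new bond C9-C7. In the acetyl member the atom attached to C9 is the carbonyl carbon; in the cyclopropyl member it is a ring carbon.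

What is compared throughout is the electronic reaction energy in the gas phase; which member has the lower, that is the more negative, reaction energy is said only for differences above 1.0 kcal/mol; for both members the reaction energy is taken between the separate, relaxed molecules of the two sides, right-hand side less left-hand side; reactants and products keep the structures optimised at B3LYP-D3(BJ)/def2-SVP, at whichever level their energy is computed.

The reaction energies at B3LYP/def2-SVP are -47.5 kcal/mol (the cyclopropyl member) and -44.8 kcal/mol (the acetyl member); the cyclopropyl member's reaction energy is the lower of the two, by 2.7 kcal/mol.

At B3LYP-D3(BJ)/def2-SVP the reaction energy of the cyclopropyl member is -54.1 kcal/mol and that of the acetyl member -51.3 kcal/mol; the two differ by 2.8 kcal/mol, with the cyclopropyl member the lower.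

Run the acetyl member's reaction forwards and the cyclopropyl member's backwards, on paper: the energy of that exchange is the acetyl member's reaction energy less the cyclopropyl member's.

Putting B3LYP-D3(BJ)/def2-SVP in place of B3LYP/def2-SVP shifts the cyclopropyl member's reaction energy by -6.6 kcal/mol and the acetyl member's by -6.5 kcal/mol; the difference between the two changes by 0.1 kcal/mol, from +2.7 kcal/mol to +2.8 kcal/mol.

In this class, where 286 pairs of 353 reactions are counted, signs aside, the median is 6.9 kcal/mol for a reaction energy's shift and 0.7 kcal/mol for a difference's change, and 1.4 kcal/mol bounds the change in eight pairs out of ten; 188 pairs can be ranked at B3LYP/def2-SVP, and at B3LYP-D3(BJ)/def2-SVP the ranking is unchanged in 165, reversed in 2 and lost, as too close, in 21; that count includes this pair.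

On a further pair from this class, estimate the difference at B3LYP-D3(BJ)/def2-SVP by the one at B3LYP/def2-SVP; eight times out of ten the two lie within 1.4 kcal/mol; of the 188 ranked pairs the ranking survives in 165; the 0.7 kcal/mol of a difference compares with 6.9 kcal/mol for a reaction energy on its own: at least double; whether either level is right in itself, these counts do not say.

In this pair the difference changes by 0.1 kcal/mol, within the rule's 1.4 kcal/mol; and the cyclopropyl member keeps the lower reaction energy from B3LYP/def2-SVP to B3LYP-D3(BJ)/def2-SVP.

How often such an estimate holds was counted on some computed cases of the class; for further cases it may hold less often.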